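On the left of this reaction a trifluoroacetyl group sits on a six-membered ring, and a methyl group sits on each end of a triple bond: `O=C(C(F)(F)F)[C:10]1=[CH:11][CH2:4][CH2:1][CH:8]=[CH:6]1.C[C:3]#[C:9]C>>O=C(C(F)(F)F)[c:10]1[cH:11][cH:4][cH:1][cH:8][cH:6]1.C/[CH:3]=[CH:9]\C`.

The step drawn here, read from left to right, is a transfer of two hydrogens from a cyclohexadiene to an alkyne, drawn as one step.

The ring molecule is a ketone: the carbonyl carbon carries the trifluoromethyl group on one side and is bonded to ring atom C10 on the other. C10 is double-bonded to C11 and C6 is double-bonded to C8. C10 and C6 are joined by a single bond, so the two ring double bonds are conjugated and the ketone group stands on an inner carbon of that diene. The other two ring atoms, C4 and C1, are neighbouring methylene carbons. C4 is bonded to C11, C1 is bonded to C8, and each carries two hydrogens. H4 is one of the pair on C4 and H1 is one of the pair on C1. In the alkyne, C3 and C9 each bear one methyl group and no hydrogen. Two bonds break, H4-C4 and C1-H1, and two form, H4-C3 and H1-C9. In the same step C3-C9 changes from a triple bond to a double bond. C4-C1, C4-C11, C1-C8 and C10-C6, single as drawn, gain double-bond character, while C8-C6 and C10-C11, double as drawn, become bonds of a benzene ring. That new ring has one hydrogen on C4 and one on C1. The new alkene has one methyl group and one hydrogen on each of C3 and C9, with the two methyl groups cis.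

B3LYP-D3(BJ)/def2-SVP for energies, geometries and harmonic frequencies alike, ideal gases at 298.15 K and 1 atm each; in this class two molecules meet at the saddle point, and barriers count from the separated molecules.

To the electronic barrier are added the changes in zero-point energy and thermal enthalpy and the entropy term, which is minus the temperature times the change in entropy.

In electronic energy the barrier is 24.1 kcal/mol, in free energy 33.3 kcal/mol: this step's correction comes to +9.2 kcal/mol.

By itself the entropy term is +12.6 kcal/mol: two molecules that moved freely are one unit at the saddle point, and that motion is now vibration.

The class is counted over 46 steps: their median correction is +7.6 kcal/mol, and four in five of them fall between +7.1 kcal/mol and +9.1 kcal/mol; the step told here lies over that range.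

For a further step of the class: its electronic barrier plus 7.6 kcal/mol, margin 1.5 kcal/mol: enough in at least four of five counted steps.

Here: 24.1 kcal/mol plus 7.6 kcal/mol makes 31.7 kcal/mol, against 33.3 kcal/mol computed: 1.6 kcal/mol apart, outside the margin. B3LYP-D3(BJ)/def2-SVP puts this step's electronic barrier too low: on the same geometries ωB97M-V/def2-TZVP gives 35.4 kcal/mol.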